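How does this pair of molecules come together into one ring, and what happens along the way?

Begin with the drawing. The reaction is `[CH:5]#[N+:8][NH-:9].CCC(=O)/[CH:6]=[CH:3]\C>>CCC(=O)[C@@H:6]1[NH:9][N:8]=[CH:5][C@@H:3]1C`. In `[CH:5]#[N+:8][NH-:9]` the reacting atoms form a chain: C5 carries one hydrogen and a triple bond to N8, N8 carries the formal positive charge, and N9 at the other end carries one hydrogen and the formal negative charge. In `CCC(=O)/[CH:6]=[CH:3]\C` the reacting atoms are C3 and C6, joined by a double bond. C3 carries a methyl group. C6 carries the carbonyl group, and the carbonyl carbon bears an ethyl group.

Now read the labels across the arrow. C5 ends up bonded to C3, and N9 ends up bonded to C6, so the carbon with the methyl group meets the carbon end of the chain, and the carbon with the carbonyl group meets the nitrogen end. Two bonds form, C5-C3 and N9-C6, and a ring of five atoms closes: C3, C5, N8, N9 and C6. C3-C6 drops to a single bond. C5-N8 is drawn triple on the left and double on the right. N8 and N9 carry no formal charge in the drawn ring, and the hydrogen stays on N9. The methyl group on C3 and the carbonyl group on C6 stand outside the ring.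

The step drawn here, read from left to right, is a 1,3-dipolar cycloaddition of a nitrile imine to an alkene.

To walk along the path, we need to say what is being counted. What follows is electronic energy at B3LYP-D3(BJ)/def2-SVP in the gas phase, with each barrier counted from the complex of the two partners, wherever nothing else is named. Bond orders are Wiberg bond orders in the IAO basis and charges are IAO charges. Watch C5-C3 and N9-C6 at this point: at 26% of the stretch of the path in which the bonds change, the electronic energy at B3LYP-D3(BJ)/def2-SVP in the gas phase is 8.7 kcal/mol above the complex of the two partners, with C5-C3 at 2.30 Å (bond order 0.23), N9-C6 at 2.60 Å (0.13).

Where does the transition state lie? 31% of the stretch of the path in which the bonds change lies before the transition state. How high does it stand? The calculation finds for this step a barrier of 9.0 kcal/mol above the complex of the two partners, in electronic energy at B3LYP-D3(BJ)/def2-SVP in the gas phase. Beside that figure stands a barrier of 10.4 kcal/mol above the complex of the two partners, in electronic energy at ωB97M-V/def2-TZVP//B3LYP-D3(BJ)/def2-SVP in the gas phase.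

How far have the two forming bonds come there? At the transition state the two forming bonds stand, on average, at 23% of their change in bond order; under 40% counts as early and over 60% as late, so it is early; the per cent of the stretch measures something else, the place on the way. The optimised structure has the reacting atoms in a ring of five atoms, and it is s-cis: the non-reacting carbonyl group on C6 has its oxygen on the same side of its bond to C6 as the double bond C3-C6.

The path has a single stage. Do C5-C3 and N9-C6 change together or one after the other? Along the path C5-C3 changes before N9-C6. C5-C3 reaches half of its change at 42% of the stretch of the path in which the bonds change, and N9-C6 reaches half of its change at 62% of that stretch.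

Look at C5-C3 and N9-C6 once more: at 97% of the stretch of the path in which the bonds change, the electronic energy at B3LYP-D3(BJ)/def2-SVP in the gas phase is 36.2 kcal/mol below the complex of the two partners, with C5-C3 at 1.53 Å (bond order 0.98), N9-C6 at 1.71 Å (0.84). The point at 97% of that stretch is not the path's end: its energy stands 10.9 kcal/mol above the minimum at the product end of the path. The calculation gives a -47.1 kcal/mol reaction energy between the minima at the two ends of the path, in electronic energy at B3LYP-D3(BJ)/def2-SVP in the gas phase. On the same geometries the more reliable ωB97M-V/def2-TZVP gives this step a reaction energy of -56.0 kcal/mol.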